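Which atoms take part in this step, and what should I carry away from its reaction energy?

Take it slowly, and start with the ring of atoms in which the bonds change; it can be read from the reaction as drawn: `FC(F)(F)[C:5]([CH:4]=[CH2:6])=[O:9].C1C[CH:7]=[CH:3]O1>>FC(F)(F)[C:5]1=[CH:4][CH2:6][C@H:7]2CCO[C@H:3]2[O:9]1`.

The step drawn here, read from left to right, is a hetero-Diels-Alder reaction of a heterodiene with an alkene.

Six atoms make up the new ring in `FC(F)(F)[C:5]1=[CH:4][CH2:6][C@H:7]2CCO[C@H:3]2[O:9]1`: C6, C4, C5, O9, C3 and C7, with C7 joined back to C6. On the left stand two separate molecules. One, `[CH2:6]=[CH:4][C:5](=[O:9])C(F)(F)F`, is an open chain: its carbonyl double bond C5-O9 is joined through C4-C5 to the carbon-carbon double bond C6-C4. Its end C6 is a methylene end, and C5 carries the trifluoromethyl group. The other, `[CH:7]1=[CH:3]OCC1`, is a five-membered ring with one oxygen atom and the double bond C7-C3, and that ring oxygen stands on C3.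

Two bonds form, each between the two molecules: C6-C7 and O9-C3. Inside the open chain, C5-O9 drops to a single bond, C6-C4 drops to a single bond, and C4-C5 rises to a double bond. In the five-membered ring, C7-C3 drops to a single bond. On the right stands one molecule with two rings, which share C7-C3. C3 now bears two oxygen atoms, O9 and the oxygen of the five-membered ring. C7 and C3 are drawn with a defined configuration.

Everything here is at B3LYP-D3(BJ)/def2-SVP in the gas phase, the geometries and harmonic frequencies too; both reaction energies are taken between the separate, relaxed molecules of the two sides, the reactant side's energy being taken off the product side's; the class is one in which two molecules become one; free energies are for ideal gases at 298.15 K, each species at 1 atm. In electronic energy the reaction energy is -39.2 kcal/mol, in free energy -19.7 kcal/mol: this step's correction comes to +19.5 kcal/mol. The entropy term alone comes to +15.7 kcal/mol: the product is one molecule where two moved and turned freely, and that motion is now vibration; the rest of the correction, +3.8 kcal/mol, is zero-point energy and thermal enthalpy. Over all 22,021 computed steps in which two molecules become one, whatever their class, none larger than 28 non-hydrogen atoms, the middle one of the corrections is +18.1 kcal/mol; four in five stay between +16.1 kcal/mol and +19.7 kcal/mol; where no class is known, add 18.1 kcal/mol to the electronic reaction energy and keep a margin of 2.0 kcal/mol. That count is mostly of cycloadditions, though, and a whole class of any kind can lie outside its margin, often at about 15 kcal/mol. +19.1 kcal/mol is the median correction of 174 counted steps of this one class; four in five of them lie from +18.3 kcal/mol to +19.8 kcal/mol; the step told here stands inside that range. The finer rule puts the reaction energy in free energy of a further step of the class at its electronic reaction energy plus 19.1 kcal/mol, margin 0.8 kcal/mol, that range's farthest reach from its median; the two margins come from how far the corrections scatter; the error of the level itself is in neither. Worked on this step, the rule by the count of molecules gives -21.1 kcal/mol; computed: -19.7 kcal/mol; 1.4 kcal/mol apart, inside the count's margin of 2.0 kcal/mol. The class's rule on this step: -39.2 kcal/mol plus 19.1 kcal/mol gives -20.1 kcal/mol, 0.4 kcal/mol from the computed -19.7 kcal/mol, inside the class's margin of 0.8 kcal/mol; on this step the class's rule is the closer of the two.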